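`Clc1ccc([N:5]=[N+:8]=[N-:4])cc1.CO[C:9](C)=[CH2:1]`

The azide carries a chlorophenyl ring on N5; N8 is the central nitrogen, with its formal positive charge, and N4 is the terminal nitrogen, with its formal negative charge. In the alkene, C9 bears a methoxy group and a methyl group, while C1 is a bare methylene end. The reaction as drawn is `Clc1ccc([N:5]=[N+:8]=[N-:4])cc1.CO[C:9](C)=[CH2:1]>>CO[C@:9]1(C)[N:5](c2ccc(Cl)cc2)[N:8]=[N:4][CH2:1]1`. The step drawn here, read from left to right, is a 1,3-dipolar cycloaddition of an azide to an alkene. Two bonds form, N5-C9 and N4-C1, so each end of the azide chain is joined to one carbon of the alkene: the substituted nitrogen goes to the carbon with the methoxy group, the terminal nitrogen to the methylene end. In the drawing, C9-C1 drops to a single bond, and N5-N8 drops to a single bond as well. The drawn product holds a ring of five atoms, three nitrogens and two carbons, with the aryl group on a ring nitrogen and the methoxy and methyl groups on one ring carbon.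

What the drawing leaves open needs the calculation. The setting, unless another is named: electronic energy, B3LYP-D3(BJ)/def2-SVP, the gas phase, with a barrier measured from the complex of the two partners. The bond orders are of Wiberg's kind, in the IAO basis. Where on the path does the transition state lie? The transition state lies at 36% of the stretch of the path in which the bonds change. Is that position early or late in terms of the two forming bonds? Early or late is judged here by the bond orders: on average the two forming bonds have come 33% of their way at the transition state (early under 40%, late over 60%), which makes it early; the place on the way, in per cent of the stretch, is a second measure. How high is the saddle point? In the calculation, the step has a 19.9 kcal/mol barrier above the complex of the two partners, in electronic energy at B3LYP-D3(BJ)/def2-SVP in the gas phase. Re-evaluated on the same structures, the step has a 25.6 kcal/mol barrier above the complex of the two partners, in electronic energy at ωB97M-V/def2-TZVP//B3LYP-D3(BJ)/def2-SVP in the gas phase.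

Do N4-C1 and N5-C9 change together or one after the other? Along the path N4-C1 changes before N5-C9. Along the path the bonds change in one stage. Which of the two is further along at the transition state? N4-C1 is further along than N5-C9 at the transition state. At which points do the two bonds reach half of their change? N4-C1 reaches half of its change at 40% of the stretch of the path in which the bonds change, and N5-C9 reaches half of its change at 64% of that stretch.

N4-C1 and N5-C9 remain the bonds to read: at 51% of the stretch of the path in which the bonds change, the electronic energy at B3LYP-D3(BJ)/def2-SVP in the gas phase is 17.1 kcal/mol above the complex of the two partners, with N5-C9 at 2.19 Å (bond order 0.34), N4-C1 at 1.82 Å (0.68). N5-C9, the bond between N5 and the carbon with the methoxy group, is the one to read once more: at 99% of that stretch the energy is -8.5 kcal/mol, with N5-C9 at 1.62 Å (bond order 0.84), N4-C1 at 1.47 Å (1.00). The path goes on beyond the point at 99% of that stretch: the energy there is still 10.7 kcal/mol above the minimum at the product end of the path. The calculation gives the step a -19.2 kcal/mol reaction energy between the minima at the two ends of the path, in electronic energy at B3LYP-D3(BJ)/def2-SVP in the gas phase.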